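I start with the drawing of the two molecules. The diene `Cl[C:6]([CH:7]=[CH2:8])=[CH2:3]` has four carbons in a row: C3, C6, C7 and C8. The chlorine sits on C6, an inner carbon, right next to the methylene end C3, while C7 bears a hydrogen and C8 is the other methylene end. The alkene `CC(C)C(=O)[CH:5]=[CH2:2]` has two carbons to offer: C5 carries the ketone carbonyl, with an isopropyl group on the other side of that carbonyl, and C2 is a plain methylene end.

Two new bonds have to form, one at each end of the diene, and they close a ring of six atoms in the product. C3 and C8 are not alike, and neither are C2 and C5, so there are two ways to pair them. The meta route pairs C8 with C2 and C3 with C5, as in the endo meta path: `Cl[C:6]([CH:7]=[CH2:8])=[CH2:3].CC(C)C(=O)[CH:5]=[CH2:2]>>CC(C)C(=O)[C@@H:5]1[CH2:3][C:6](Cl)=[CH:7][CH2:8][CH2:2]1`. In that product C3 stands between C5 and the chlorine-bearing C6. The para route pairs C8 with C5 and C3 with C2, as in the exo para path: `Cl[C:6]([CH:7]=[CH2:8])=[CH2:3].CC(C)C(=O)[CH:5]=[CH2:2]>>CC(C)C(=O)[C@H:5]1[CH2:8][CH:7]=[C:6](Cl)[CH2:3][CH2:2]1`. In that product C5 and C6 stand opposite each other in the ring.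

Each route comes in two shapes, which gives four named paths: endo meta, exo para, exo meta and endo para. The exo meta product, `CC(C)C(=O)[C@@H:5]1[CH2:2][CH2:8][CH:7]=[C:6](Cl)[CH2:3]1`, is drawn as the mirror image of the endo meta product, and the endo para path ends at the same drawn product as the exo para path, `CC(C)C(=O)[C@H:5]1[CH2:8][CH:7]=[C:6](Cl)[CH2:3][CH2:2]1`. The drawn configuration at C5 is arbitrary, as each path gives both enantiomers. The old bonds meet one fate on every path: C6-C3, C8-C7 and C2-C5 each drop to a single bond, and C7-C6 rises to a double bond.

What stays open is what I want from the calculation. Does the choice of pairing, or the choice of endo or exo, show up in the barrier? And what do the transition states look like?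

Bond progress is read on one scale here: the bond orders are of Wiberg's kind, in the IAO basis, at B3LYP-D3(BJ)/def2-SVP. At each transition state the reacting atoms form a ring of six atoms, and the carbonyl group on C5 is s-cis. How far has each new bond come? Take the endo meta path: C8-C2 stands at 44% of its change in bond order at the transition state of the endo meta path, and C3-C5 stands at 25% of its change in bond order. Turn to the exo para path, where C8-C5 stands at 24% of its change in bond order at the transition state of the exo para path, and C3-C2 stands at 45% of its change in bond order. On the exo meta path, C8-C2 stands at 43% of its change in bond order at the transition state of the exo meta path, and C3-C5 stands at 26% of its change in bond order. For the endo para path, C8-C5 stands at 22% of its change in bond order at the transition state of the endo para path, and C3-C2 stands at 45% of its change in bond order.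

Now for the energy of those four structures. Unless something else is named, barriers are counted from the separated molecules and given in electronic energy, in the gas phase, at ωB97M-V/def2-TZVP//B3LYP-D3(BJ)/def2-SVP. Set side by side, in rising order of the barrier in electronic energy above the separated molecules at ωB97M-V/def2-TZVP//B3LYP-D3(BJ)/def2-SVP in the gas phase: the endo para path, 15.3 kcal/mol, and the exo para path, 15.3 kcal/mol, and the endo meta path, 15.4 kcal/mol, and the exo meta path, 15.9 kcal/mol, about the same. For the two para paths, the barrier in electronic energy above the separated molecules at ωB97M-V/def2-TZVP//B3LYP-D3(BJ)/def2-SVP in the gas phase of the endo para path and that of the exo para path lie 0.0 kcal/mol apart, which counts as about the same. The endo para path and the exo para path lie too close to name a winner. The four paths span a range of 0.6 kcal/mol between the lowest and the highest value of the barrier in electronic energy above the separated molecules at ωB97M-V/def2-TZVP//B3LYP-D3(BJ)/def2-SVP in the gas phase in the series.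

Back to the structures, one question at a time. Which new bond has come further? On the para route, C3-C2 is further along than C8-C5 at the transition state of the exo para path, and at the transition state of the endo para path, C3-C2 is further along than C8-C5. On the meta route, C8-C2 is further along than C3-C5 at the transition state of the endo meta path. Where do the transition states stand on the way to product? The transition state is early in all four paths. How evenly do the two new bonds form? The calculation has a synchronicity of 0.73 at the transition state of the endo meta path and a synchronicity of 0.69 at the transition state of the exo para path. Next come a synchronicity of 0.77 at the transition state of the exo meta path and a synchronicity of 0.64 at the transition state of the endo para path.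

What about the products themselves? In rising order of the reaction energy in electronic energy between the separate, relaxed molecules of the two sides at ωB97M-V/def2-TZVP//B3LYP-D3(BJ)/def2-SVP in the gas phase: the endo para path, -48.3 kcal/mol, and the exo para path, -48.3 kcal/mol, and the endo meta path, -48.2 kcal/mol, and the exo meta path, -47.9 kcal/mol, about the same. The gap between the mirror-image meta products can only come from the conformers computed.

A second set of barriers stands beside the first. The endo meta path has its entry in an 8.0 kcal/mol barrier in electronic energy above the separated molecules at B3LYP-D3(BJ)/def2-SVP in the gas phase on the endo meta path. Next comes an 8.5 kcal/mol barrier in electronic energy above the separated molecules at B3LYP-D3(BJ)/def2-SVP in the gas phase on the exo para path. The calculation also shows a 9.5 kcal/mol barrier in electronic energy above the separated molecules at B3LYP-D3(BJ)/def2-SVP in the gas phase on the exo meta path. Beside these stands an 8.4 kcal/mol barrier in electronic energy above the separated molecules at B3LYP-D3(BJ)/def2-SVP in the gas phase on the endo para path.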